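How far along its path does the saddle point of this step lie, and does it go with the others of its class?

Let us start with what sits on the reacting atoms in `CC(=O)[N-:5]/[N+:7](C)=[N:4]/C.C[CH:3]=[CH2:9]>>CC(=O)[N:5]1[N:7](C)[N:4](C)[CH2:9][C@@H:3]1C`. The left side holds two molecules. One of them, `C/[N:4]=[N+:7](\C)[N-:5]C(C)=O`, is a chain of three nitrogen atoms: N5, N7 and N4. N5, at one end of the chain, bears an acetyl group, whose carbonyl carbon is bonded directly to it, and N5 carries a formal negative charge. N7, in the middle, bears a methyl group and a formal positive charge. N4, at the other end, bears a methyl group and is joined to N7 by a double bond. The other molecule, `[CH2:9]=[CH:3]C`, is propene, with a double bond between C3 and C9. C3 carries a methyl group and one hydrogen. C9 is a methylene end, with two hydrogens and no other group.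

The step drawn here, read from left to right, is a 1,3-dipolar cycloaddition of an azimine to an alkene.

Now read across the arrow. Two new bonds form. N4-C9 is a new bond between the nitrogen with the methyl group and the methylene end of propene. N5-C3 is a new bond between the nitrogen with the acetyl group and the carbon with the methyl group. N4-N7 drops to a single bond. C9-C3 drops to a single bond. N7-N5 is drawn as a single bond on both sides of the arrow. At the saddle point the reacting atoms form a ring of five atoms, and the shape is endo.

The product, `CC(=O)[N:5]1[C@@H:3](C)[CH2:9][N:4](C)[N:7]1C`, is a ring of five atoms. Going round it, we meet N5, N7, N4, C9 and C3, and then N5 again. Its three nitrogen atoms are neighbours in an unbroken row, and each has three single bonds and no formal charge. The acetyl group stays on N5, and the methyl groups stay on N7, N4 and C3. C9 is a methylene group between N4 and C3. C3, next to N5, is drawn as a stereocentre with one hydrogen.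

A bond's progress is the share made of its change in Wiberg bond order from end to end of the path; the energies, electronic, in the gas phase, at B3LYP-D3(BJ)/def2-SVP, count from the complex of the two partners. 12.8 kcal/mol up to the saddle point, -36.8 kcal/mol from end to end of the path. The saddle point in numbers: N4-C9 2.18 Å (bond order 0.36) and N5-C3 2.19 Å (bond order 0.31). At the saddle point the two forming bonds have come 35% of their way on the mean; its class, 45 steps computed alike, has a median of 39%, with eight of ten from 35% to 41%: this step lies at the lower edge of that span. Cut in two at their median reaction energy, -26.9 kcal/mol, these steps part so: the more downhill half has its saddle points at a median of 38%, the other half at 40%: in this class the bonds have come less far at the saddle points of the more downhill steps; this step is of the more downhill half. Three classes, computed alike and ordered by their median reaction energies, each with that median and, behind it, the median of how far the bonds have come at its saddle points: an epoxidation of an alkene by a peracid (the Prilezhaev reaction), 120 steps: -52.6 kcal/mol, 28%; this step's class, 45 steps: -26.9 kcal/mol, 39%; a loss of carbon monoxide from a furan-2,3-dione to an alpha-oxoketene, 158 steps: +18.8 kcal/mol, 69%.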